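The reaction as drawn for the phenylthio member is `[CH2:6]=[CH:3][CH:4]=[O:2].C/[CH:1]=[CH:7]/Sc1ccccc1>>C[C@@H:1]1[CH2:6][CH:3]=[CH:4][O:2][C@H:7]1Sc1ccccc1`. Here `[CH2:6]=[CH:3][CH:4]=[O:2]` offers its two ends, C6 and O2, to C1 and C7 of `C/[CH:1]=[CH:7]/Sc1ccccc1`. C1 carries a methyl group, and C7 carries the sulfur. Two bonds form, C6-C1 and O2-C7, and the product `C[C@@H:1]1[CH2:6][CH:3]=[CH:4][O:2][C@H:7]1Sc1ccccc1` holds a six-membered ring with one oxygen in it. As drawn, C6-C3 and C4-O2 drop to single bonds, C3-C4 rises to a double bond and C1-C7 drops to a single bond.

The methylthio member starts from `C/[CH:1]=[CH:7]/SC` and the same `C=CC=O`. The one change stands on the sulfur, where a methyl group takes the place of the phenyl ring. That sulfur is bonded to C7, an atom that gains a bond, and the varied group sits on the atom next to it.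

What should this change do to the barrier? The forecaster reasoned that the barrier would depend chiefly on how strongly sulfur pushed electron density into the double bond. It thought a methyl group would leave the sulfur lone pair available for that push. The forecaster argued that a phenyl ring would share the lone pair and make a slightly poorer partner for the other molecule. The forecaster expected the methylthio member to have the lower barrier, and it guessed a size for the gap.

What follows is electronic energy at ωB97M-V/def2-TZVP on geometries from B3LYP-D3(BJ)/def2-SVP in the gas phase, with each barrier counted from the separated molecules, wherever nothing else is named. The blind forecast that the methylthio member would have the lower barrier holds: the barrier in electronic energy above the separated molecules at ωB97M-V/def2-TZVP//B3LYP-D3(BJ)/def2-SVP in the gas phase for the phenylthio member, 18.1 kcal/mol, is higher than that for the methylthio member, 16.4 kcal/mol. Concerning the size of the gap, the blind forecast of 1.5 kcal/mol for the gap by which the methylthio member would lie below the other, both barriers taken in electronic energy above the separated molecules at ωB97M-V/def2-TZVP//B3LYP-D3(BJ)/def2-SVP in the gas phase, came out 0.2 kcal/mol too small, which counts as a hit. Set side by side, the barrier in electronic energy above the separated molecules at ωB97M-V/def2-TZVP//B3LYP-D3(BJ)/def2-SVP in the gas phase of the phenylthio member lies 1.7 kcal/mol above that of the methylthio member.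

What do the two transition states look like? The changed group stands beside C7, and the bond that closes there is O2-C7. How far has it come in each member? The bond orders are of Wiberg's kind, in the IAO basis, at B3LYP-D3(BJ)/def2-SVP. The two members are about the same in the mean share of their change in bond order that the two forming bonds have made, the share of its change in bond order that O2-C7 has made and the synchronicity, all at the transition state.

C6-C1 closes at the other end, on the carbon with the methyl group. How far has that bond come? In the calculation, the share of its change in bond order that C6-C1 has made at the transition state of the phenylthio member, 58%, is smaller than that at the transition state of the methylthio member, 64%.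

Which of the two forming bonds is further along within each member? C6-C1 is further along than O2-C7 at the transition state of the methylthio member, and at the transition state of the phenylthio member, O2-C7 is less advanced than C6-C1. As for the place of the saddle point on the path, the transition state is early in both members.

Where does the step end? The reaction energy in electronic energy between the separate, relaxed molecules of the two sides at ωB97M-V/def2-TZVP//B3LYP-D3(BJ)/def2-SVP in the gas phase for the methylthio member, -31.7 kcal/mol, and that for the phenylthio member, -30.9 kcal/mol, are about the same.

Last come the barriers at the level of the geometries, where the barrier in electronic energy above the separated molecules at B3LYP-D3(BJ)/def2-SVP in the gas phase for the phenylthio member, 10.1 kcal/mol, is higher than that for the methylthio member, 8.8 kcal/mol.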